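`COC(OC)[C:7]1=[C:5](C)[CH2:8][N:1]=[N:9][CH2:4]1>>COC(OC)[C:7]([C:5](C)=[CH2:8])=[CH2:4].[N:1]#[N:9]`

`CCOC(=O)[C:7]1=[C:5](C)[CH2:8][N:1]=[N:9][CH2:4]1>>CCOC(=O)[C:7]([C:5](C)=[CH2:8])=[CH2:4].[N:1]#[N:9]`

The two reactions drawn here belong to one class: read from left to right, each is a retro-Diels-Alder loss of dinitrogen from a 3,6-dihydropyridazine to a diene.

What stays the same in the dimethoxymethyl member and the ethoxycarbonyl member is the ring and everything that happens to it. Each reactant is a six-membered ring of four carbons and two nitrogens, with one carbon-carbon double bond and one nitrogen-nitrogen double bond. Going round the ring, C7 is joined to C5, C5 to C8, C8 to N1, N1 to N9, N9 to C4 and C4 back to C7; C5 carries a methyl group in both. C8-N1 and C4-N9 break, and no bond forms between atoms that were apart. Within the carbon chain that remains, C5-C7 drops to a single bond, while C8-C5 and C7-C4 each rise to a double bond; N1 and N9 stay joined, and their double bond becomes a triple bond. The one group that is changed stands on C7: a carbon bearing two methoxy groups and a hydrogen in the dimethoxymethyl member, and a carbonyl carbon bearing an ethoxy group in the ethoxycarbonyl member. C7 is an atom whose bond orders change, and it stands one bond from C4, which loses N9. The products are dinitrogen and an open-chain diene that runs C8, C5, C7, C4 and keeps the methyl group on C5 and the changed group on C7.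

No lower barrier is named where the two lie within 1.0 kcal/mol; one set of geometries, from B3LYP-D3(BJ)/def2-SVP, serves both kinds of energy, and the harmonic frequencies come from there too; the numbers compared are barriers at B3LYP-D3(BJ)/def2-SVP in the gas phase; the zero of both barriers is the reactant at its lowest located minimum; the free energies are for 298.15 K, each molecule taken as an ideal gas at 1 atm.

In electronic energy the calculation gives 12.3 kcal/mol for the dimethoxymethyl member and 11.1 kcal/mol for the ethoxycarbonyl member, a gap of 1.2 kcal/mol with the ethoxycarbonyl member as the lower.

In free energy one finds a barrier of 10.9 kcal/mol for the dimethoxymethyl member and of 9.7 kcal/mol for the ethoxycarbonyl member; the gap is 1.2 kcal/mol, and the lower barrier is the ethoxycarbonyl member's.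

The dimethoxymethyl member's barrier moves by -1.4 kcal/mol from electronic energy to free energy, the ethoxycarbonyl member's by -1.4 kcal/mol; the gap, the ethoxycarbonyl member's barrier less the dimethoxymethyl member's, stays at -1.2 kcal/mol: no move, to the tenth.

Across 315 counted pairs of 253 reactions in this class, a barrier's move has a median size of 1.8 kcal/mol, a gap's move one of 0.4 kcal/mol, and eight of ten gaps move by no more than 0.7 kcal/mol; counted over the 144 pairs whose gap is called in electronic energy: the same order in free energy in 120, the other order in none, too close to call in 24; the count holds this pair too.

When a further pair of the class is taken up, the gap in electronic energy stands for the gap in free energy, give or take 0.7 kcal/mol in eight cases of ten; against a gap's 0.4 kcal/mol, a barrier's own median move is 1.8 kcal/mol: twice as much or more; none of these numbers says how accurate the harmonic treatment is.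

Worked on this pair: a move of 0.0 kcal/mol, within the 0.7 kcal/mol that eight of ten keep; the order of the two holds, with the ethoxycarbonyl member the lower in electronic energy as in free energy.

How often such an estimate holds was counted on some computed cases of the class; for further cases it may hold less often.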